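Here is today's problem. Take the reaction `C[CH:1]1C[C:8]1(NO)[OH:5].[NH:7]=[CH2:2]>>C[CH:1](C[C:8](NO)=[O:5])[CH2:2][NH2:7]`, in which a cyclopropanol bearing a hydroxylamino group meets methanimine and gives one open-chain product. Barriers are counted from the separate reactants, each as the data set optimised it on its own; unless something else is named they are given in electronic energy, in the gas phase, at B3LYP-D3/TZVP. The energies are the RGD1 data set's own, at B3LYP-D3/TZVP; the set assigned the saddle point to this reaction with a trained classifier and reports no path followed from it at a DFT level; bond orders and charges are ours, at B3LYP-D3(BJ)/def2-SVP on the data set's geometries. How high is the barrier, and what are the four distances C1-C2, N7-H5, C1-C8 and O5-H5 at the transition state?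

Now the solution, and you begin with the drawings. In the reactant `C[CH:1]1C[C:8]1(NO)[OH:5]` you see a three-membered ring. C8 is one of its corners and carries both the hydroxyl group, O5 with H5, and the hydroxylamino group. C1 is the neighbouring corner and carries the methyl group. The partner `[NH:7]=[CH2:2]` is a carbon-nitrogen double bond and nothing else. Look at the product `C[CH:1](C[C:8](NO)=[O:5])[CH2:2][NH2:7]`. What has changed? C1-C2 forms and N7-H5 forms. C1-C8 breaks, so the small ring is gone, and O5-H5 breaks. C8-O5 rises to a double bond, and C2-N7 drops to a single bond.

What kind of transition state does that make? Count the atoms round: C1, C2, N7, H5, O5, C8, and you are at C1 again. The reacting atoms form a ring of six.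

How far apart are the four pairs in that ring? The calculation gives C1-C2 at 2.50 Å and N7-H5 at 1.11 Å and C1-C8 at 1.79 Å and O5-H5 at 1.43 Å at the transition state.

Lengths of different kinds of bond are awkward to set against each other, so you ask for a common measure. For that, bond orders are Wiberg bond orders in the IAO basis and charges are IAO charges, at B3LYP-D3(BJ)/def2-SVP on the data set's geometries. Which has come further, the hydrogen transfer or the changes at carbon? On the hydrogen, O5-H5 has made 73% of its change in bond order at the transition state, and N7-H5 has made 71% of its change in bond order. On the carbon skeleton, C1-C8 has made 37% of its change in bond order, and C1-C2 has made 24% of its change in bond order. Set side by side, at the transition state, O5-H5 is further along than C1-C8, and at the transition state, N7-H5 is further along than C1-C2. How evenly do the changes share the work? The calculation gives a synchronicity of 0.73 at the transition state. And where does the saddle point stand between the two sides? Here on average the four forming and breaking bonds stand at 51% of their change in bond order at the transition state, and the saddle point is central.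

Now the energies. How high is the climb? The calculation gives a barrier of 20.3 kcal/mol in electronic energy at B3LYP-D3/TZVP in the gas phase (above the separate reactants, each as the data set optimised it on its own). What does the product side look like in energy? For the whole step the calculation gives a -55.8 kcal/mol reaction energy in electronic energy at B3LYP-D3/TZVP in the gas phase (between the molecules of the two sides, each as the data set optimised it on its own). And the way back? For that direction the calculation gives a 76.1 kcal/mol reverse barrier in electronic energy at B3LYP-D3/TZVP in the gas phase (above the product as the data set optimised it on its own).

Answer: a barrier of 20.3 kcal/mol in electronic energy at B3LYP-D3/TZVP in the gas phase (above the separate reactants, each as the data set optimised it on its own); C1-C2 at 2.50 Å and N7-H5 at 1.11 Å and C1-C8 at 1.79 Å and O5-H5 at 1.43 Å at the transition state.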